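How high is the barrier when this ruthenium complex hands a hydrogen to the ketone? Let us begin with the drawing, and the answer will come once we have read it. Here is the step: `CN1C[C:3](=[O:5])c2ccccc2S1(=O)=O.[RuH2:6]<-1<-2(<-[P](C)(C)CC[NH:4]2CC[P]1(C)C)<-[C-]#[O+]>>CN1C[C@@H:3]([O-:5])c2ccccc2S1(=O)=O.[RuH+:6]<-1<-2(<-[C-]#[O+])<-[P](C)(C)CC[NH:4]1CC[P]2(C)C`

Behind both energies and geometries stands OrbMol v2 (a neural network potential). On the organic partner, C3 carries O5 as a ketone, and C3 belongs to a ring fused to a benzene ring; that ring also holds a sulfonyl group and a methylated nitrogen. The ligands of Ru6 at the start include carbon monoxide and an amine pincer with two dimethylphosphino arms. On that metal sits H6 beside a second hydrogen, and the pincer nitrogen N4 carries H4 and stays bonded to Ru6 throughout.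

Now watch the moving atoms. In the drawing C3-H6 forms while Ru6-H6 breaks. In the end structure, O5 carries a negative charge and Ru6 a positive one. The step is a hydride transfer from ruthenium to a carbonyl carbon, which gives an ion pair.

The drawing leaves some questions open. How do the partners sit before the step? The two drawn molecules form a single complex at the start. Does H6 part from the metal entirely after the step? Though it is not drawn, at the end H6 is still held by Ru6 as well. What becomes of H4 on N4? H4 stays on N4, and at the end it holds O5 in an ion pair, and its own move was not followed. What can we say of the lengths at those two ends? No bond lengths are given for the start and the end, as too few were checked.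

Turn to the saddle point and take H6 first, the atom in transit between Ru6 and C3. C3-H6 is 1.66 Å at the saddle, and Ru6-H6 reads 1.78 Å at the saddle point. The angle Ru6-H6-C3 measures 149° at the transition state. Next come the ketone and the metal's amine contact. O5-C3 is 1.25 Å in the transition state, and at the transition state Ru6-N4 measures 2.18 Å. Then follow the link from N4 through H4 to O5. N4-H4 is 1.03 Å in the transition structure, and O5···H4 reads 1.78 Å in the transition structure. The angle N4-H4-O5 is 162° at the saddle.

Now for the energies you asked about. OrbMol v2 imitates ωB97M-V/def2-TZVPD; a small network trained at this level on like steps corrected the electronic energies. The electronic energies contain no zero-point energy, and a hydrogen moves in this step. Values are gas-phase electronic energy, counted from the starting minimum. The answer to your question is a barrier that comes to 6.5 kcal/mol. The start is one located arrangement of the partners, in one conformer, which need not be the lowest. The step ends 3.7 kcal/mol below its start. The ledger ends with 10.2 kcal/mol for the reverse step. Just this one step of the cycle was calculated.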